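`[N-:9]=[N+:6]=[O:5].C1CC1[CH:2]=[CH2:7]>>C1CC1[C@@H:2]1[O:5][N:6]=[N:9][CH2:7]1`

`[N-:9]=[N+:6]=[O:5].CC(C)(C)[CH:2]=[CH2:7]>>CC(C)(C)[C@H:2]1[O:5][N:6]=[N:9][CH2:7]1`

The two reactions shown share their class: either one, taken from left to right as drawn, is a 1,3-dipolar cycloaddition of nitrous oxide to an alkene.

Nitrous oxide, its atoms O5, N6 and N9 in a chain, stands on the left-hand side of both the cyclopropyl member and the tert-butyl member, beside an alkene whose double bond joins C2 and the methylene end C7. On the right-hand side of each stands one five-membered ring of O5, N6, N9, C7 and C2. The new bonds, present on the right-hand side alone, are O5-C2 and N9-C7. O5-N6 drops to a single bond, and C2-C7 drops to a single bond; no pair of atoms bonded on the left-hand side is left unbonded on the right. The one group changed is the substituent on C2: a cyclopropyl group, attached through a ring carbon, in the cyclopropyl member, and a tert-butyl group, attached through its quaternary carbon, in the tert-butyl member. On the left-hand side it sits on C2 as an alkene carbon; on the right-hand side it sits on C2 as the ring carbon bonded to O5. On both sides, then, the group stands directly on an atom whose bonds change.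

The four reaction energies are electronic energies, computed for the gas phase; right-hand side less left-hand side, taken between the separate, relaxed molecules of the two sides: that is either member's reaction energy; structures are not part of the comparison: reactants and products are those optimised at B3LYP-D3(BJ)/def2-SVP for both levels; lower means more negative or less positive, and a lower member is named only where the two differ by more than 1.0 kcal/mol.

For the reaction energy at B3LYP-D3(BJ)/def2-SVP the calculation returns -8.5 kcal/mol for the cyclopropyl member and -10.6 kcal/mol for the tert-butyl member; the tert-butyl member's reaction energy is the lower of the two, by 2.1 kcal/mol.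

The reaction energies at ωB97M-V/def2-TZVP are -12.9 kcal/mol (the cyclopropyl member) and -14.7 kcal/mol (the tert-butyl member): a difference of 1.8 kcal/mol, and the tert-butyl member lies lower.

The difference, the tert-butyl member's reaction energy less the cyclopropyl member's, is itself a reaction energy: that of a formal exchange, the tert-butyl member's reaction run forwards and the cyclopropyl member's run backwards.

From B3LYP-D3(BJ)/def2-SVP to ωB97M-V/def2-TZVP, -4.4 kcal/mol is the shift of the cyclopropyl member's reaction energy and -4.1 kcal/mol that of the tert-butyl member's; with its sign, the difference is -2.1 kcal/mol before and -1.8 kcal/mol after the change, 0.3 kcal/mol apart.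

From 216 reactions of this class 245 pairs were formed and counted: the median sizes are 4.7 kcal/mol for the shift of a reaction energy and 0.6 kcal/mol for the change of a difference; in eight pairs out of ten the change stays at 1.0 kcal/mol or less; of 179 pairs with a lower member at B3LYP-D3(BJ)/def2-SVP, that member is still the lower at ωB97M-V/def2-TZVP in 163, the other one in none, and the call is too close in 16; this pair is one of the pairs counted for the class.

If a further pair from the class is to be judged, take the difference at ωB97M-V/def2-TZVP to be its value at B3LYP-D3(BJ)/def2-SVP: within 1.0 kcal/mol of that value eight times out of ten; the lower member stays the lower in 163 of 179 pairs that can be ranked; a difference changes by 0.6 kcal/mol in the median, a reaction energy on its own shifts by 4.7 kcal/mol: at least twice as much; whether either level is right in itself, these counts do not say.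

In this pair the difference changes by 0.3 kcal/mol, within the rule's 1.0 kcal/mol; at B3LYP-D3(BJ)/def2-SVP as at ωB97M-V/def2-TZVP, the lower reaction energy belongs to the tert-butyl member.

How often such an estimate holds was counted on some computed cases of the class; for further cases it may hold less often.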